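Right, the drawing comes first. The step as drawn is `O=[C:2]1[C@H:6]2[CH:8]=[C:7](c3ccccc3)[C@@H:1]([O:10]1)[CH:11]=[C:3]2CO>>O=[C:2]=[O:10].OC[c:3]1[cH:6][cH:8][c:7](-c2ccccc2)[cH:1][cH:11]1`. As drawn, from left to right, this step is a retro-Diels-Alder loss of carbon dioxide from the bicyclic adduct of a 2-pyrone and an alkyne.

Now I read the atoms. C2 is the carbonyl carbon of the lactone bridge. It carries the exocyclic oxygen, and it is bonded to O10 and to C6. O10 is the ester oxygen, and its other neighbour is C1. So a bridge of two atoms, C2 and O10, spans C6 and C1. I commit to that reading.

Next comes the carbon skeleton. The bicycle contains a six-membered carbon ring. Its atoms run C6, C8, C7, C1, C11, C3. The two double bonds as drawn are C8-C7 and C3-C11. C7 carries the phenyl group and is bonded to C1. C3 carries the hydroxymethyl group and is bonded to C6. C6 and C1 each carry one hydrogen. So each bridgehead has a substituted alkene carbon right beside it.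

Now the bonds. Two bonds break: C6-C2 and C1-O10. C2 and O10 leave with the exocyclic oxygen as carbon dioxide. The six ring carbons stay behind as a benzene ring. In that ring the phenyl group and the hydroxymethyl group stand opposite each other. That is the whole change as drawn.

I need a scale for the path. Before any energy I fix the convention: what follows is electronic energy at B3LYP-D3(BJ)/def2-SVP in the gas phase wherever nothing else is named, with each barrier counted from the minimum at the reactant end of the path. For the bonds, by bond order is meant the Wiberg bond order in the IAO basis, by charge the IAO charge.

I go along the path now, and I watch C1-O10 and C6-C2. 26% into the stretch of the path in which the bonds change, the electronic energy at B3LYP-D3(BJ)/def2-SVP in the gas phase stands at 12.9 kcal/mol above the minimum at the reactant end of the path; C6-C2 is 1.65 Å long (bond order 0.77), C1-O10 is 1.85 Å long (0.57).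

Where does the transition state lie? The transition state comes at 33% of the stretch of the path in which the bonds change.

How high is it? The calculation gives a 13.6 kcal/mol barrier in electronic energy above the minimum at the reactant end of the path at B3LYP-D3(BJ)/def2-SVP in the gas phase. Beside it stands an 18.5 kcal/mol barrier in electronic energy above the minimum at the reactant end of the path at ωB97M-V/def2-TZVP//B3LYP-D3(BJ)/def2-SVP in the gas phase.

Which of the two bonds has come further at the saddle point? At the transition state, C1-O10 is further along than C6-C2.

How far have the two come between them? The two breaking bonds have made 36% of their change in bond order at the transition state, on average: by that measure (under 40% early, over 60% late) it is early; where it lies on the way, in per cent of the stretch, is another measure.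

Do C1-O10 and C6-C2 change together, or one after the other? Along the path C1-O10 changes before C6-C2. In numbers, C1-O10 reaches half of its change at 34% of the stretch of the path in which the bonds change, and C6-C2 reaches half of its change at 53% of that stretch. Along the path the bonds change in one stage.

Now I look at C6 and C2 again, and at C1 and O10. 97% into the stretch of the path in which the bonds change, the electronic energy at B3LYP-D3(BJ)/def2-SVP in the gas phase stands at 25.6 kcal/mol below the minimum at the reactant end of the path; C6-C2 is 2.35 Å long (bond order 0.09), C1-O10 is 2.41 Å long (0.02). At 97% of that stretch the path is not yet at its end: the energy there lies 27.3 kcal/mol above the minimum at the product end of the path. The step has a reaction energy in electronic energy between the minima at the two ends of the path at B3LYP-D3(BJ)/def2-SVP in the gas phase that comes to -52.9 kcal/mol.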